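Two new bonds have to be made in `[CH2:8]=[N+:6]=[N-:2].CS[C:4](C)=[CH2:7]>>CS[C@:4]1(C)[CH2:8][N:6]=[N:2][CH2:7]1`: C8-C4 and N2-C7. And what has to be broken? No bond is cut outright, but two double bonds are given up: C8-N6 drops to a single bond, and C4-C7 drops to a single bond.

Now read the two molecules, one at a time. Take `[CH2:8]=[N+:6]=[N-:2]` from end to end. C8 is a methylene carbon with a double bond to N6, and N6 bears a formal plus charge. N6 has a double bond to N2, the terminal nitrogen, which bears a formal minus charge.

Next, `CS[C:4](C)=[CH2:7]`. C4 and C7 share the carbon-carbon double bond. C7 is a methylene end with two hydrogens, and C4 carries a methyl group and a methylthio group, with the sulfur bonded directly to C4.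

Which end meets which? Look at the product, `CS[C@:4]1(C)[CH2:8][N:6]=[N:2][CH2:7]1`. C8 is bonded to C4, and N2 is bonded to C7, so the carbon end of the chain joins the substituted carbon and the terminal nitrogen joins the methylene end. Walk round the product ring: C4, C8, N6, N2, C7 and back to C4, five atoms as drawn. N6 and N2 are joined by a double bond as drawn on both sides of the arrow, and the product carries no formal charges. Does anything leave? Nothing does: every atom of the two molecules ends up in the one product, and the sulfur and both methyl groups keep their bonds as drawn.

C8-C4 and N2-C7 form in the same step, and at the saddle point of that step the reacting atoms form a ring of five atoms. How high is that saddle point?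

Energies are electronic, at B3LYP-D3(BJ)/def2-SVP; the barrier is counted from the complex of the two partners; each number in a solvent rests on single points at the gas-phase geometries and is set against the gas phase; 0.5 kcal/mol or less counts as about the same. For this step, the calculation finds a barrier of 19.9 kcal/mol in the gas phase. For acetonitrile, the conductor-like model raises the barrier by 0.1 kcal/mol; SMD lowers it by 0.3 kcal/mol: both count as about the same as in the gas phase. For toluene, the conductor-like model raises the barrier by 0.1 kcal/mol; SMD lowers it by 0.3 kcal/mol: both count as about the same as in the gas phase. Acetonitrile and toluene leave the barrier about where the other does, 0.0 kcal/mol apart, both in the conductor-like model. Charges are IAO charges. The labelled atoms are C8, N6 and N2 of the three-atom chain and C4 and C7 of the carbon-carbon double bond, and at them C8-C4 and N2-C7 form, C8-N6 drops to a single bond and C4-C7 drops to a single bond. Signs aside, the labelled atoms bear 0.32 e less charge at the transition state than at the reactant end of the path. Of every 100 steps computed alike whose labelled atoms bear over 0.10 e less charge, signs aside, at the transition state, acetonitrile in the conductor-like model lowers the barrier in 31, leaves it about the same in 36 and raises it in 33: this step is one of the 36 with about the same barrier; in SMD acetonitrile leaves this step's barrier about the same.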